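The forecaster reasoned from `[CH:3]#[N+:8][S-:4].COC[C:5]1=[CH:1]CCC1>>COC[C@@:5]12CCC[C@@H:1]1[S:4][N:8]=[CH:3]2` that a large, polarizable sulfur would stay at a long distance from its carbon at the transition state. The step drawn here, read from left to right, is a 1,3-dipolar cycloaddition of a nitrile sulfide to an alkene. Partner A is `[CH:3]#[N+:8][S-:4]`, which bears C3, S4 and N8, and partner B is `COC[C:5]1=[CH:1]CCC1`, which bears C1 and C5.

Let us read the drawing together before we go on. C5 bears the methoxymethyl group, C1 bears a hydrogen, and a double bond joins them inside the ring of partner B. Two bonds form, C3-C5 and S4-C1, so the carbon end and the sulfur end of partner A both land on that double bond, and C5-C1 drops to a single bond while C3-N8 drops from a triple to a double bond.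

We return now to the forecaster. The forecaster pictured C3-C5 as the tighter of the two new bonds at the transition state. It judged partner A to be a reactive dipole and partner B to be an unactivated alkene. The forecaster expected the methoxymethyl group to raise the barrier a little. From that pairing the forecaster inferred a value for the barrier. The forecaster concluded that such a pair should reach its transition state early.

That is the whole forecast, and we turn to the calculation. Take the carbon-carbon contact on the board. The optimised transition state has C3-C5 at 2.24 Å at the transition state. The forecast of 2.25 Å for C3-C5 is 0.01 Å longer than the calculated value and counts as a hit. For scale, the closed ring has C3-C5 at 1.52 Å at the product end of the path.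

Now the other end of the dipole. The saddle point carries S4-C1 at 2.90 Å at the transition state. The forecast of 2.45 Å for S4-C1 is 0.45 Å shorter than the calculated value. The closed ring, for its part, has S4-C1 at 1.86 Å at the product end of the path.

Lengths alone leave us wanting a second measure, so we bring in bond orders and charges. Here by bond order is meant the Wiberg bond order in the IAO basis, by charge the IAO charge, at B3LYP-D3(BJ)/def2-SVP. At the saddle point the computed structure has a bond order of 0.26 for C3-C5 at the transition state and a bond order of 0.21 for S4-C1. The two bonds of the old framework stand beside them, with a bond order of 2.25 for C3-N8 and a bond order of 1.59 for C5-C1. How far has each new bond come? C3-C5 has made 27% of its change in bond order, and S4-C1 has made 22% of its change in bond order. The two forming bonds have made 25% of their change in bond order on average, and the calculation has a synchronicity of 0.91 at the transition state. The blind forecast that the transition state would be early holds: the transition state is early. The path has a single stage.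

How much charge has crossed between the partners at that point? Partner B has given up 0.04 e of charge at the transition state, and partner A has taken up 0.04 e of charge at the transition state. Look at the sulfur on its own: S4 carries -0.08 e on S4 at the reactant end of the path and then -0.01 e on S4 at the transition state. For the separated partners, which pairing of orbitals do we write down? The gap from the HOMO of partner A to the LUMO of partner B at B3LYP-D3(BJ)/def2-SVP, 6.6 eV, is larger than the gap from the HOMO of partner B to the LUMO of partner A at B3LYP-D3(BJ)/def2-SVP, 5.9 eV.

Energies come next, and barriers are counted from the complex of the two partners; unless something else is named they are given in electronic energy, in the gas phase, at ωB97M-V/def2-TZVP//B3LYP-D3(BJ)/def2-SVP. What does it cost to bring each partner into shape? The electronic distortion energy of partner B at B3LYP-D3(BJ)/def2-SVP in the gas phase, 5.4 kcal/mol, is smaller than that of partner A, 12.6 kcal/mol. Once distorted, the two partners meet with an electronic interaction energy of -14.3 kcal/mol between the two distorted partners at the transition state at B3LYP-D3(BJ)/def2-SVP in the gas phase. The 12.6 kcal/mol of electronic energy to distort partner A, the 5.4 kcal/mol of electronic energy to distort partner B and the electronic interaction energy of -14.3 kcal/mol between them add up to the barrier of 3.7 kcal/mol in electronic energy above the separated molecules at B3LYP-D3(BJ)/def2-SVP in the gas phase.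

Over the whole path we write down a reaction energy in electronic energy between the minima at the two ends of the path at ωB97M-V/def2-TZVP//B3LYP-D3(BJ)/def2-SVP in the gas phase that comes to -49.0 kcal/mol. For the climb itself, the calculation gives a 12.6 kcal/mol barrier in electronic energy above the complex of the two partners at ωB97M-V/def2-TZVP//B3LYP-D3(BJ)/def2-SVP in the gas phase. The blind forecast of 14.0 kcal/mol for the barrier in electronic energy above the complex of the two partners at ωB97M-V/def2-TZVP//B3LYP-D3(BJ)/def2-SVP in the gas phase lies 1.4 kcal/mol over the calculated value and counts as a hit.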